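`COc1ccc([C@@H:7]([CH:6]=[CH2:1])[O:5][C:8](C(F)(F)F)=[NH:3])cc1`

The question is how this step runs from its reactant to its product: how high the barrier is, where the transition state lies and in what sequence the bonds change.

The ring of atoms in which the bonds change holds six atoms, running N3, C8, O5, C7, C6, C1, and it is closed by the gap between C1 and N3. The step as drawn is `COc1ccc([C@@H:7]([CH:6]=[CH2:1])[O:5][C:8](C(F)(F)F)=[NH:3])cc1>>COc1ccc(/[CH:7]=[CH:6]\[CH2:1][NH:3][C:8](C(F)(F)F)=[O:5])cc1`. The step drawn here, read from left to right, is a [3,3]-sigmatropic rearrangement of an allylic imidate to an amide (the Overman type).

In the reactant, C7 carries the methoxyphenyl group, a hydrogen and O5, and it is bonded to C6, which is doubly bonded to the methylene end C1. O5 is bonded to C8. C8 carries the trifluoromethyl group and is doubly bonded to N3, which bears a hydrogen. In the product, N3 is bonded to both C1 and C8, C8 is doubly bonded to O5, and C7, still bearing the methoxyphenyl group, is doubly bonded to C6. Reading the two drawings against each other, N3-C1 forms and O5-C7 breaks. C8-O5 rises to a double bond and N3-C8 drops to a single bond. C7-C6 rises to a double bond and C6-C1 drops to a single bond.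

Energies are given in electronic energy at B3LYP-D3(BJ)/def2-SVP in the gas phase and a barrier is counted from the minimum at the reactant end of the path, unless something else is named. The path computed for this step runs through the chair saddle point. The bond orders are of Wiberg's kind, in the IAO basis.

The bonds to look at on the way up are O5-C7 and N3-C1. 26% of the way along the stretch of the path in which the bonds change, the electronic energy at B3LYP-D3(BJ)/def2-SVP in the gas phase lies 25.2 kcal/mol above the minimum at the reactant end of the path; N3-C1 measures 2.56 Å (bond order 0.10), O5-C7 measures 1.88 Å (0.49).

How high does the path go? The calculation gives a barrier that comes to 27.2 kcal/mol in electronic energy above the minimum at the reactant end of the path at B3LYP-D3(BJ)/def2-SVP in the gas phase. Beside it stands a barrier that comes to 34.6 kcal/mol in electronic energy above the minimum at the reactant end of the path at ωB97M-V/def2-TZVP//B3LYP-D3(BJ)/def2-SVP in the gas phase. The path runs in one stage.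

Where does the transition state lie? 43% of the stretch of the path in which the bonds change lies before the transition state.

How far have O5-C7 and N3-C1 gone by then in bond order? The two forming and breaking bonds have made 44% of their change in bond order at the transition state, on average: by that measure (under 40% early, over 60% late) it is central; where it lies on the way, in per cent of the stretch, is another measure.

Do O5-C7 and N3-C1 change together or one after the other? Along the path O5-C7 changes before N3-C1.

Where on the stretch does each of them reach its midpoint? O5-C7 has made half of its change by 30% of the stretch of the path in which the bonds change, and N3-C1 has made half of its change by 65% of that stretch.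

Which of the two stands further along at the transition state? At the transition state, O5-C7 is further along than N3-C1.

Near the close of the stretch, N3-C1 and O5-C7 are again the bonds to look at. 99% of the way along the stretch of the path in which the bonds change, the electronic energy at B3LYP-D3(BJ)/def2-SVP in the gas phase lies 1.3 kcal/mol above the minimum at the reactant end of the path; N3-C1 measures 1.55 Å (bond order 0.90), O5-C7 measures 2.55 Å (0.02). The point at 99% of that stretch is not the path's end: its energy stands 23.7 kcal/mol above the minimum at the product end of the path. The calculation finds a reaction energy that comes to -22.4 kcal/mol in electronic energy between the minima at the two ends of the path at B3LYP-D3(BJ)/def2-SVP in the gas phase.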